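Bonds to make and break, reading from `C[Si](C)(C)OC[C:3]#[CH:2].C[S:4][OH:5]>>C[Si](C)(C)OC[C:3](=[CH2:2])[S@@:4](C)=[O:5]`: C2-H5 forms, C3-S4 forms, O5-H5 breaks. The step drawn here, read from left to right, is a syn addition of a sulfenic acid to an alkyne over five centres, giving the vinyl sulfoxide.

Left side, two molecules. The alkyne is the trimethylsilyl ether of propargyl alcohol: C2 is the terminal carbon and carries one hydrogen of its own, while C3 is the inner alkyne carbon and carries a methylene group, whose oxygen is bonded to the silicon with its three methyl groups. The other molecule is methanesulfenic acid, a short chain: a methyl group on S4, S4 on O5, O5 on H5. Right side, one molecule. H5 passes from O5 to C2, which ends up as a methylene end with two hydrogens. C3 has no hydrogen: its three partners are C2, S4 and the methylene group that leads to the silyl ether oxygen. C2-C3 is drawn triple on the left and double on the right. S4 bears its methyl group, C3 and O5, and the sulfur-oxygen link, single on the left, is drawn double on the right, with O5 carrying no hydrogen. The drawing gives S4 one definite configuration.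

By reaction energy is meant the difference between the separate, relaxed molecules of the two sides; the comparison is of electronic energies in the gas phase; the geometries come from B3LYP-D3(BJ)/def2-SVP and stay the same at both levels. For this step the calculation gives a reaction energy of -29.3 kcal/mol at M06-2X/def2-TZVP and of -32.4 kcal/mol at ωB97M-V/def2-TZVP; the shift is -3.1 kcal/mol. In this class, with 289 steps counted, the same change of level shifts the reaction energy by -2.9 kcal/mol in the median, by -3.4 kcal/mol to -2.6 kcal/mol in eight of ten; this step is among those counted and lies inside that span. As to a further step of the class, take 2.9 kcal/mol off the value at M06-2X/def2-TZVP, and the result estimates that step's reaction energy at ωB97M-V/def2-TZVP, allowing 0.5 kcal/mol, as far as that span reaches from the median; such a margin covers the move from one level to the other and says nothing of the error left at the second. For this step the rule yields -29.3 kcal/mol less 2.9 kcal/mol, that is -32.2 kcal/mol, against -32.4 kcal/mol at ωB97M-V/def2-TZVP; the difference, 0.2 kcal/mol, is inside the margin.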